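`C/[N:3]=[N+:7](\C)[N-:5]C(=O)C(F)(F)F.Br[C:9]#[CH:4]>>C[N:3]1[N:7](C)[N:5](C(=O)C(F)(F)F)[CH:4]=[C:9]1Br`

`C/[N:3]=[N+:7](\C)[N-:5]c1ccccc1.Br[C:9]#[CH:4]>>C[N:3]1[N:7](C)[N:5](c2ccccc2)[CH:4]=[C:9]1Br`

The two reactions shown share their class: either one, taken from left to right as drawn, is a 1,3-dipolar cycloaddition of an azimine to an alkyne.

Common to both members is the alkyne on the left-hand side, with bromine on C9 and hydrogen on C4, and the three-nitrogen chain that meets it: N3 bears a methyl group and is doubly bonded to N7, N7 bears a methyl group and a formal positive charge, and N5 ends the chain with a formal negative charge. On the right-hand side of each reaction stands one molecule, a ring of five atoms running N3, N7, N5, C4, C9, in which no formal charge remains. The right-hand side has two bonds that the left-hand side lacks: N3-C9 and N5-C4. No bond is lost outright. N3-N7 drops to a single bond, and C9-C4, triple on the left, is double on the right. The one group that differs stands on N5: the trifluoroacetyl member has a trifluoroacetyl group there, joined through its carbonyl carbon, and the phenyl member has a phenyl ring, joined through a ring carbon. On the left-hand side this group sits directly on an atom whose bonds change, at the end of the chain opposite N3. On the right-hand side it is still on N5, now a ring atom bonded to C4 and N7, with C9 and N3 further off.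

The structures of reactants and products were optimised once, at B3LYP-D3(BJ)/def2-SVP, and their harmonic frequencies come from that level too; for both members the reaction energy is taken between the separate, relaxed molecules of the two sides, right-hand side less left-hand side; the four reaction energies are computed at B3LYP-D3(BJ)/def2-SVP for the gas phase; reaction energies are ranked with their signs, the more negative being the lower, and not ranked at 1.0 kcal/mol or less apart; a molecule's zero-point-corrected energy takes in, beside the electronic energy, the energy that its harmonic vibrations keep at absolute zero.

In electronic energy the trifluoroacetyl member shows a reaction energy of -69.0 kcal/mol, the phenyl member one of -71.4 kcal/mol; the difference comes to 2.4 kcal/mol, and the lower value belongs to the phenyl member.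

The trifluoroacetyl member has a reaction energy of -65.1 kcal/mol in the zero-point-corrected energy, the phenyl member one of -67.5 kcal/mol, so that the phenyl member lies 2.4 kcal/mol lower.

Subtracting the trifluoroacetyl member's reaction energy from the phenyl member's gives the energy of a formal exchange: the phenyl member's reaction forwards, the trifluoroacetyl member's backwards.

Between electronic energy and the zero-point-corrected energy the shifts in reaction energy are +3.9 kcal/mol for the trifluoroacetyl member, +3.9 kcal/mol for the phenyl member: the difference stays at -2.4 kcal/mol, the same to the tenth.

For 590 counted pairs from 390 reactions of the class, the median sizes are 4.0 kcal/mol for the shift of a reaction energy and 0.2 kcal/mol for the change of a difference; in eight pairs out of ten the change stays at 0.4 kcal/mol or less; for the 463 pairs that can be ranked in electronic energy, the ranking in the zero-point-corrected energy is the same in 447, reversed in none and too close to call in 16; the pairs counted for the class include this pair.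

On a further pair from this class, carry the difference in electronic energy over unchanged; eight times out of ten the difference in the zero-point-corrected energy lies within 0.4 kcal/mol of that; the ranking is kept in 447 of 463 ranked pairs; one reaction energy alone shifts by 4.0 kcal/mol in the median, at least double the 0.2 kcal/mol of a difference; the accuracy of the harmonic treatment is not what these counts test.

The rule holds exactly here: the difference is the same to the tenth at both settings; the phenyl member stays the lower member, in electronic energy and in the zero-point-corrected energy.

How often such an estimate holds was counted on some computed cases of the class; for further cases it may hold less often.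

With the geometries unchanged, a better level, ωB97M-V/def2-TZVP, gives electronic reaction energies of -66.3 kcal/mol for the trifluoroacetyl member and -71.1 kcal/mol for the phenyl member.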